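In `CO/[CH:7]=[CH:6]/[CH:8]=[CH2:9].FC[CH:5]=[O:3]>>CO[C@@H:7]1[CH:6]=[CH:8][CH2:9][C@H:5](CF)[O:3]1` two bonds have to form: C9-C5 and C7-O3. In the same step C5-O3 drops to a single bond, C9-C8 drops to a single bond, C6-C7 drops to a single bond, and C8-C6 rises to a double bond. C7 carries the methoxy group and C5 the fluoromethyl group, so C7 ends up bonded to two oxygen atoms, the ring oxygen O3 and the methoxy oxygen. The step drawn here, read from left to right, is a hetero-Diels-Alder reaction of a diene with a heterodienophile. The transition state of this step is endo, and its reacting atoms form a ring of six atoms.

What is open is the height of the climb to that saddle point. How high is the barrier, and above what is it counted? How far does the number move when the method for the energy changes while the geometries stay? What does a solvent continuum do to it?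

Energies are given in electronic energy at ωB97M-V/def2-TZVP//B3LYP-D3(BJ)/def2-SVP in the gas phase and a barrier is counted from the separated molecules, unless something else is named. On this convention the calculation gives a 15.1 kcal/mol barrier at ωB97M-V/def2-TZVP//B3LYP-D3(BJ)/def2-SVP in the gas phase, in electronic energy, above the separated molecules. That number takes the two separated molecules as its start. The path itself begins elsewhere, at the minimum where the two partners lie in a complex, and this minimum is a starting point of its own. From there the climb comes out as a 16.1 kcal/mol barrier at ωB97M-V/def2-TZVP//B3LYP-D3(BJ)/def2-SVP in the gas phase, in electronic energy, above the complex of the two partners. How far apart do the two starting points lie with the method that optimised the geometries? Counted from the complex of the two partners the barrier in electronic energy at B3LYP-D3(BJ)/def2-SVP in the gas phase is 3.3 kcal/mol higher than counted from the separated molecules. Keep basis-set superposition in mind: with a double-zeta basis, partners that sit close use each other's basis functions, so the complex and the saddle point both come out a few kcal/mol too low relative to the separated molecules.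

Next the geometries stay as they are, and the method for the energy changes. For the same saddle point, the barrier in electronic energy above the separated molecules in the gas phase, always with the saddle point and the minima on both sides as optimised at B3LYP-D3(BJ)/def2-SVP, comes to 9.6 kcal/mol at B3LYP-D3(BJ)/def2-SVP, 10.9 kcal/mol at PBE0-D3(BJ)/def2-TZVP, 14.7 kcal/mol at ωB97X-D/6-311+G(d,p), 16.4 kcal/mol at ωB97X-D/def2-TZVP and 15.1 kcal/mol at ωB97M-V/def2-TZVP. Each method can also be read as a shift away from the energy of the geometry optimisation. Opening the series, in electronic energy in the gas phase, the change from B3LYP-D3(BJ)/def2-SVP to PBE0-D3(BJ)/def2-TZVP//B3LYP-D3(BJ)/def2-SVP raises the barrier, counted from the separated molecules, by 1.3 kcal/mol. Next in the series, in electronic energy in the gas phase, the change from B3LYP-D3(BJ)/def2-SVP to ωB97X-D/6-311+G(d,p)//B3LYP-D3(BJ)/def2-SVP raises the barrier, counted from the separated molecules, by 5.1 kcal/mol. The remaining shift completes the series: in electronic energy in the gas phase, the change from B3LYP-D3(BJ)/def2-SVP to ωB97X-D/def2-TZVP//B3LYP-D3(BJ)/def2-SVP raises the barrier, counted from the separated molecules, by 6.8 kcal/mol.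

Last comes the medium, with the method held at that of the geometries. Two solvents and two continuum models are at hand. At B3LYP-D3(BJ)/def2-SVP, in electronic energy, a conductor-like polarizable continuum model of acetonitrile in place of the gas phase raises the barrier, counted from the separated molecules, by 1.6 kcal/mol. In the same solvent, at B3LYP-D3(BJ)/def2-SVP, in electronic energy, the SMD (solvation model based on density) continuum model of acetonitrile in place of the gas phase raises the barrier, counted from the separated molecules, by 1.4 kcal/mol. Turning to the other solvent, at B3LYP-D3(BJ)/def2-SVP, in electronic energy, a conductor-like polarizable continuum model of toluene in place of the gas phase moves the barrier, counted from the separated molecules, by 0.9 kcal/mol: the two values count as about the same. With the second model of that solvent, at B3LYP-D3(BJ)/def2-SVP, in electronic energy, the SMD (solvation model based on density) continuum model of toluene in place of the gas phase moves the barrier, counted from the separated molecules, by 0.7 kcal/mol: the two values count as about the same.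

Where does the step lead? It ends in `CO[C@@H:7]1[CH:6]=[CH:8][CH2:9][C@H:5](CF)[O:3]1`, a ring of six atoms that holds the double bond C8-C6. The step has a -31.8 kcal/mol reaction energy at ωB97M-V/def2-TZVP//B3LYP-D3(BJ)/def2-SVP in the gas phase, in electronic energy, between the minima at the two ends of the path. It also has a -28.9 kcal/mol reaction energy at B3LYP-D3(BJ)/def2-SVP in the gas phase, in electronic energy, between the minima at the two ends of the path.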